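Reading the drawing as a synthetic chemist, I look at the ketone `COc1cccc([C:9]2=[C:5](Cl)[C@@H:2]3CC[C@H:4]2[C:7]3=[O:8])c1`. Its carbonyl carbon C7 is bonded to both C2 and C4, and each of those two carbons carries one hydrogen. C2 is also bonded to C5, which carries a chlorine. C4 is also bonded to C9, which carries a methoxyphenyl ring, and C5 and C9 share a double bond. A two-carbon chain forms the remaining link between C2 and C4.

The step as drawn is `COc1cccc([C:9]2=[C:5](Cl)[C@@H:2]3CC[C@H:4]2[C:7]3=[O:8])c1>>COc1cccc([C:9]2=[CH:4]CC[CH:2]=[C:5]2Cl)c1.[C-:7]#[O+:8]`.

The step drawn here, read from left to right, is a cheletropic loss of carbon monoxide from a cyclic ketone to a diene.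

Comparing the two ends, C2-C7 breaks and C4-C7 breaks, so the carbonyl group leaves as carbon monoxide. In the ring, C2-C5 rises to a double bond, C9-C4 rises to a double bond, and C5-C9 drops to a single bond, while in the departing carbonyl group C7-O8 rises to a triple bond.

How high is the saddle point on the way there? And when a chemist quotes "the barrier", which number is meant, and how does that number move from one kind of energy to the next?

A common footing comes first: energies are given in electronic energy at ωB97M-V/def2-TZVP//B3LYP-D3(BJ)/def2-SVP in the gas phase, unless something else is named, and a barrier is counted from the reactant at its lowest located minimum. On that footing, the calculation finds a barrier in electronic energy above the reactant at its lowest located minimum at ωB97M-V/def2-TZVP//B3LYP-D3(BJ)/def2-SVP in the gas phase that comes to 39.2 kcal/mol.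

Zero-point energy is the vibrational energy that a molecule keeps even with all its heat taken away. With that term included, this ketone faces a barrier in electronic energy with zero-point energy above the reactant at its lowest located minimum at ωB97M-V/def2-TZVP//B3LYP-D3(BJ)/def2-SVP in the gas phase that comes to 36.4 kcal/mol. Seen at the geometry level, going from electronic energy to electronic energy with zero-point energy at B3LYP-D3(BJ)/def2-SVP in the gas phase lowers the barrier, counted from the reactant at its lowest located minimum, by 2.8 kcal/mol.

Enthalpy is the next kind of energy to try, and here the step has a barrier in enthalpy above the reactant at its lowest located minimum at ωB97M-V/def2-TZVP//B3LYP-D3(BJ)/def2-SVP in the gas phase that comes to 36.9 kcal/mol. The matching shift is also worth noting: going from electronic energy to enthalpy at B3LYP-D3(BJ)/def2-SVP in the gas phase lowers the barrier, counted from the reactant at its lowest located minimum, by 2.3 kcal/mol.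

Free energy is the number many chemists reach for, and the calculation arrives at a barrier in free energy (harmonic, 1 atm) above the reactant at its lowest located minimum at ωB97M-V/def2-TZVP//B3LYP-D3(BJ)/def2-SVP in the gas phase that comes to 35.6 kcal/mol.

Now I change how the low modes are handled. The same saddle point then carries a barrier in free energy (low modes after Grimme, 1 atm) above the reactant at its lowest located minimum at ωB97M-V/def2-TZVP//B3LYP-D3(BJ)/def2-SVP in the gas phase that comes to 35.9 kcal/mol. As a shift, going from electronic energy to free energy (low modes after Grimme, 1 atm) at B3LYP-D3(BJ)/def2-SVP in the gas phase lowers the barrier, counted from the reactant at its lowest located minimum, by 3.3 kcal/mol.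

The last choice on this list is the standard state. With the harmonic treatment, the step shows a barrier in free energy (harmonic, 1 M) above the reactant at its lowest located minimum at ωB97M-V/def2-TZVP//B3LYP-D3(BJ)/def2-SVP in the gas phase that comes to 35.6 kcal/mol. With the Grimme treatment, it shows a barrier in free energy (low modes after Grimme, 1 M) above the reactant at its lowest located minimum at ωB97M-V/def2-TZVP//B3LYP-D3(BJ)/def2-SVP in the gas phase that comes to 35.9 kcal/mol.

Where does the step lead, once the diene and carbon monoxide are reached?

The step has a reaction energy in electronic energy between the minima at the two ends of the path at B3LYP-D3(BJ)/def2-SVP in the gas phase that comes to 10.3 kcal/mol.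

It also has a reaction energy in electronic energy between the minima at the two ends of the path at ωB97M-V/def2-TZVP//B3LYP-D3(BJ)/def2-SVP in the gas phase that comes to 7.5 kcal/mol.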